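Student: How far along its path does the saddle point of this tetrazole step lie, and where does that stand among steps of its kind?

Tutor: Take the groups on the reacting atoms, reading them off the drawing of the reaction: `CC(=O)OCc1ccc(-[c:7]2[n:1][n:6][n:8](C)[n:3]2)o1>>CC(=O)OCc1ccc([C:7]#[N+:3][N-:8]C)o1.[N:1]#[N:6]`. On the left stands one molecule. Its tetrazole is a ring of five atoms, one carbon and four nitrogens. Walking round that ring from the carbon gives C7, N1, N6, N8, N3 and back to C7. Two of these atoms carry a substituent. C7 carries a furan ring, joined through the furan carbon next to the furan oxygen. The other carbon next to that oxygen carries a methylene group, and the methylene holds an acetate ester through the ester's single-bonded oxygen. N8 carries a methyl group. N1, N6 and N3 carry no substituent. The neighbours of C7 in the ring are N1 and N3, and the neighbours of N8 are N6 and N3, so N3 stands between the two substituted atoms.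

On the right stand two molecules. One keeps the furan, the ester and the methyl group, and its open chain runs from C7 through N3 to N8. In it, C7 is still joined to the furan, N3 has a formal plus charge, and N8 has a formal minus charge and still holds its methyl group. The other molecule is made of N1 and N6 alone.

As drawn, from left to right, this step is a loss of dinitrogen from a 2,5-disubstituted tetrazole to a nitrile imine.

Now the bonds, one by one. Two ring bonds break: C7-N1 and N8-N6. These two cuts lie at the two ends of the link between N1 and N6, so that pair of atoms leaves as a molecule of its own and the ring is open. No new bond between separate atoms forms in the drawing. N1-N6 rises to a triple bond, and C7-N3 rises to a triple bond. The furan ring, the ester group and the methyl group stand on both sides of the arrow with their bonds as drawn. What remains to ask concerns the saddle point between the two ends: how far have C7-N1 and N8-N6 come there, and how high is it?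

Counted from the minimum at the reactant end of the path, the energies are electronic, at B3LYP-D3(BJ)/def2-SVP in the gas phase; how far a bond has come is measured by the share made of its change in Wiberg bond order from end to end of the path. The step has a barrier of 43.6 kcal/mol and a reaction energy of +21.7 kcal/mol. The saddle point in numbers: C7-N1 1.81 Å (bond order 0.53) and N8-N6 2.11 Å (bond order 0.36). There the two breaking bonds have come 66% of their way on the mean; in its class, 328 steps computed alike, the median is 68% and eight of ten lie between 67% and 71%: this step lies at the lower edge of that span, within a point of its end. Halved at the median of their reaction energies, +20.2 kcal/mol, these steps show a median of 68% at the saddle points of the less uphill half and of 68% in the other half: within a point of each other: in this class the two halves do not part; this step is of the more uphill half. Three classes, computed alike and ordered by their median reaction energies, each with that median and, behind it, the median of how far the bonds have come at its saddle points: an oxidation of a sulfoxide to a sulfone by a peracid, 47 steps: -64.1 kcal/mol, 24%; a 1,3-dipolar cycloaddition of an azide to an alkene, 507 steps: -20.3 kcal/mol, 35%; this step's class, 328 steps: +20.2 kcal/mol, 68%. Eight of ten or more of the steps of this step's class keep within 3 points of its median; allow for as much on a next step of the class.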